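`C=C[N:8]=[N+:7]=[N-:6].C[C:1](C)=[CH:5]C=O`

Start with the ring of reacting atoms at the saddle point: five members, N8, N7, N6, C1 and C5, in the reaction `C=C[N:8]=[N+:7]=[N-:6].C[C:1](C)=[CH:5]C=O>>C=C[N:8]1[N:7]=[N:6][C:1](C)(C)[C@@H:5]1C=O`. As drawn, from left to right, this step is a 1,3-dipolar cycloaddition of an azide to an alkene.

Now the partners, one at a time. The azide is `C=C[N:8]=[N+:7]=[N-:6]`, a chain of three nitrogens. N8 is the inner end: it carries the vinyl group and has a double bond to N7. N7 is the middle atom, with a formal positive charge and double bonds on both sides. N6 is the outer end, with a formal negative charge and no other substituent.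

The alkene is `C[C:1](C)=[CH:5]C=O`, an enal. Its carbon-carbon double bond joins C1 and C5. C1 carries two methyl groups. C5 carries one hydrogen and the aldehyde group.

Now the bond changes, read straight off the drawing. Two bonds form: N8-C5 and N6-C1. So the substituted end of the azide bonds to the carbon with the aldehyde group, and the bare end bonds to the carbon with the two methyl groups. C5-C1 drops to a single bond. N8-N7 drops to a single bond as well.

The product is `C=C[N:8]1[N:7]=[N:6][C:1](C)(C)[C@@H:5]1C=O`, a five-membered ring of three nitrogens and two carbons, with no formal charges in the drawing. N8 now bears the vinyl group and two ring bonds. N7 and N6 are the double-bonded pair of the ring. C1 is a ring carbon with both methyl groups and no hydrogen. C5 is a stereocentre, drawn as one configuration, bearing its hydrogen and the aldehyde group.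

Both barriers count from the separated molecules, at B3LYP-D3(BJ)/def2-SVP in the gas phase, with geometries and harmonic frequencies of that level; in this class two molecules meet at the saddle point. Added here is the change in zero-point energy, the energy that a molecule's vibrations keep even at absolute zero. The barrier goes from 15.9 kcal/mol in electronic energy to 16.8 kcal/mol with zero-point energy: by +0.9 kcal/mol. 470 reactions of the class are counted: their median correction is +1.1 kcal/mol, and four of five run from +0.9 kcal/mol to +1.4 kcal/mol. Among these reactions a correction of +1.1 kcal/mol brought the electronic barrier to the one with zero-point energy, within a margin of 0.3 kcal/mol, in at least four cases in five. For this reaction the sum is 17.0 kcal/mol, the computed barrier 16.8 kcal/mol: a gap of 0.2 kcal/mol, inside the margin.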